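How high is a barrier, when one saddle point can be quoted as several numbers?

Let us take one step and go through it slowly: `FC(F)(F)[C:9]#[CH:3].C[B:8](C)[Br:5]>>C[B:8](C)/[C:9](C(F)(F)F)=[CH:3]\[Br:5]`. On the alkyne, C9 carries the trifluoromethyl group and C3 carries one hydrogen. On the other molecule, B8 carries two methyl groups and Br5. Reading across the arrow, C9-B8 forms, C3-Br5 forms and B8-Br5 breaks. The carbon-carbon triple bond of the alkyne ends as a double bond in the drawing. The step drawn here, read from left to right, is a haloboration of an alkyne, boron and the halogen adding to one side over four centres.

Now the open questions. How high is the saddle point above the start? From which start do we count? How far does the number move with the method used for the energy, and with a surrounding medium?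

We begin by fixing a convention. The setting, unless another is named: electronic energy, ωB97M-V/def2-TZVP//B3LYP-D3(BJ)/def2-SVP, the gas phase, with a barrier measured from the separated molecules. The step has a barrier that comes to 15.8 kcal/mol in electronic energy above the separated molecules at ωB97M-V/def2-TZVP//B3LYP-D3(BJ)/def2-SVP in the gas phase.

Now let us move the zero. Two molecules can also form a complex, and that minimum is a starting point of its own. The step then has a barrier that comes to 19.6 kcal/mol in electronic energy above the complex of the two partners at ωB97M-V/def2-TZVP//B3LYP-D3(BJ)/def2-SVP in the gas phase. The gap between these two zeros can also be read with the method that produced the geometries. Counted from the complex of the two partners the barrier in electronic energy at B3LYP-D3(BJ)/def2-SVP in the gas phase is 5.9 kcal/mol higher than counted from the separated molecules. One caution: in a basis of this size each partner borrows the other's basis functions once the two are close, which lowers the complex and the transition state by a few kcal/mol against the separated molecules (basis-set superposition).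

Next, turn to the method used for the energy. The structures stay as they are, and each method is applied to them. The barrier in electronic energy above the separated molecules in the gas phase, always with the saddle point and the minima on both sides as optimised at B3LYP-D3(BJ)/def2-SVP, comes to 12.5 kcal/mol at B3LYP-D3(BJ)/def2-SVP, 18.4 kcal/mol at B3LYP/6-31G(d), 16.4 kcal/mol at B3LYP-D3(BJ)/def2-TZVP, 16.5 kcal/mol at M06-2X/def2-TZVP and 15.8 kcal/mol at ωB97M-V/def2-TZVP. Now read these values against the method that produced the geometries. Set against B3LYP-D3(BJ)/def2-SVP, B3LYP/6-31G(d)//B3LYP-D3(BJ)/def2-SVP raises the barrier, counted from the separated molecules, by 5.9 kcal/mol; both barriers are in electronic energy in the gas phase. Next, set against B3LYP-D3(BJ)/def2-SVP, B3LYP-D3(BJ)/def2-TZVP//B3LYP-D3(BJ)/def2-SVP raises the barrier, counted from the separated molecules, by 3.9 kcal/mol; both barriers are in electronic energy in the gas phase. Then, set against B3LYP-D3(BJ)/def2-SVP, M06-2X/def2-TZVP//B3LYP-D3(BJ)/def2-SVP raises the barrier, counted from the separated molecules, by 4.0 kcal/mol; both barriers are in electronic energy in the gas phase.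

What happens to the barrier when a continuum surrounds the molecules? Going from the gas phase to a conductor-like polarizable continuum model of acetonitrile at B3LYP-D3(BJ)/def2-SVP, in electronic energy, moves the barrier, counted from the separated molecules, by 0.4 kcal/mol: the two values count as about the same. With the second model of that solvent, going from the gas phase to the SMD (solvation model based on density) continuum model of acetonitrile at B3LYP-D3(BJ)/def2-SVP, in electronic energy, moves the barrier, counted from the separated molecules, by 0.7 kcal/mol: the two values count as about the same. Turning to the other solvent, going from the gas phase to a conductor-like polarizable continuum model of toluene at B3LYP-D3(BJ)/def2-SVP, in electronic energy, moves the barrier, counted from the separated molecules, by 0.2 kcal/mol: the two values count as about the same. Its second model is the final case: going from the gas phase to the SMD (solvation model based on density) continuum model of toluene at B3LYP-D3(BJ)/def2-SVP, in electronic energy, moves the barrier, counted from the separated molecules, by 0.1 kcal/mol: the two values count as about the same.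

Where does the step lead? The step shows a reaction energy of -20.4 kcal/mol in electronic energy between the minima at the two ends of the path at B3LYP-D3(BJ)/def2-SVP in the gas phase. It has a reaction energy of -18.1 kcal/mol in electronic energy between the minima at the two ends of the path at ωB97M-V/def2-TZVP//B3LYP-D3(BJ)/def2-SVP in the gas phase.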